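Notes to self on this step, as drawn: `C=C1CC[C@H]2C(C)(C)CCC[C@]2(C)[C@H]1CC1=C(O)C(=O)C(C[OH:1])=CC1=O.Cn1cc[n+:3]([C:6](C)=O)c1.CC(=O)[O-:5]>>C=C1CC[C@H]2C(C)(C)CCC[C@]2(C)[C@H]1CC1=C(O)C(=O)C(C[O:1][C:6](C)=O)=CC1=O.CC(=O)[OH:5].Cn1cc[n:3]c1`.

On first sight of the structures the forecaster thought that the acetate would pull H1 off O1 while O1 attacked C6 and the neutral imidazole left.

The drawing shows an acyl transfer from an acyl imidazolium ion to an alcohol, with a carboxylate taking the proton.

Reading the drawing: O1 is the oxygen of the primary hydroxyl group of the substrate, and H1 is its hydrogen. In the acetyl methylimidazolium C6 is the acetyl carbon, bonded to the ring nitrogen N3, and the positive charge is drawn on N3. The negative charge of the acetate is drawn on O5. O1-C6 and H1-O5 form; C6-N3 and O1-H1 break.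

The forecaster had the drawings, the changing bonds, the method and what was asked, but no number. The forecaster pictured the reactants as a tight ion pair with the acetate strongly stabilised. It reasoned that the acetate would have to give up some of its electrostatic contact and that the carbonyl would have to pyramidalise. The forecaster judged the acyl imidazolium an excellent electrophile with an excellent leaving group, and it thought this would keep the barrier in check.

The forecaster expected a single addition-like transition state. It reasoned that the new carbon-oxygen bond would be only partly formed there and that its length would lie between a van der Waals contact and the bond of a tetrahedral adduct. It argued that H1 would grow far more acidic as O1 bound to C6 and that the proton transfer should be advanced but not complete. The forecaster thought the alcohol proton would be the less acidic partner until the attack was well underway. It expected O1-H1 to be stretched moderately with H1 nearer O1 than O5.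

On to the height of the step. Energies are gas-phase electronic energy, counted from the minimum at the start of the path; at the reactant end the molecules form a single complex. The origin of both geometries and energies is OrbMol v2, a neural network potential. The potential approximates ωB97M-V/def2-TZVPD. A small network taught on like steps at the potential's target DFT level adjusted the electronic energies and left the geometries unchanged.

The computation gives an activation barrier of 8.2 kcal/mol. The blind forecast of 12.0 kcal/mol for the barrier came out 3.8 kcal/mol too high. The step as a whole shows a -15.3 kcal/mol reaction energy between the two end minima, where the products lie together as one complex. Just one starting conformer and arrangement of the partners was followed.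

Now the geometry, with the carbon-oxygen bond up front. The optimised structures have O1-C6 of length 1.37 Å at the product end of the path and O1-C6 at 1.95 Å at the saddle point. The forecast of 1.75 Å for O1-C6 turned out 0.20 Å too short.

The bond orders are of Wiberg's kind, taken from GFN2-xTB. The saddle point has a bond order of 0.31 for O1-C6. On the imidazole side the computed geometries show C6-N3 measuring 1.46 Å at the reactant end and C6-N3 at 1.52 Å at the saddle point. Beside that stands a bond order of 0.83 for C6-N3. The acetate oxygen and the proton come next, with H1-O5 at 1.17 Å in the transition structure and H1-O5 at 0.98 Å at the path's end. Their saddle-point figure is a bond order of 0.48 for H1-O5 at the saddle.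

Now for the bond from O1 to H1, which shows a bond order of 0.35 for O1-H1. Its lengths are O1-H1 at 0.99 Å at the start of the path and O1-H1 at 1.24 Å at the saddle point. The forecast of 1.15 Å for O1-H1 ended up 0.09 Å too short. The guess that H1 would lie nearer O1 than O5 at the saddle point did not hold. Zero-point energy is not part of the electronic energies, while a hydrogen moves in this step. The path ends with the imidazole off the carbon, and a shallow adduct in between cannot be ruled out at the reference level.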